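`COc1ccccc1C[C:3]#[CH:8].C[S:4][OH:9]`

C8-H9 and C3-S4 are the two bonds you have to make here, and O9-H9 is the one you have to break: `COc1ccccc1C[C:3]#[CH:8].C[S:4][OH:9]>>COc1ccccc1C[C:3](=[CH2:8])[S@@:4](C)=[O:9]`. The step drawn here, read from left to right, is a syn addition of a sulfenic acid to an alkyne over five centres, giving the vinyl sulfoxide. What are you looking at on the left? The alkyne is a terminal one: C8 carries one hydrogen, and C3 carries a methylene group that links it to a benzene ring, with a methoxy group on the neighbouring ring carbon. In the sulfenic acid, S4 carries a methyl group and O9, and O9 carries H9. Which alkyne carbon takes which atom? The inner carbon, C3, takes S4, and the terminal carbon, C8, takes H9. What is new in the product? C8-C3 is drawn as a double bond, where the alkyne has a triple one. C8 is a terminal carbon bearing two hydrogens, one of them the former H9. C3 bears S4 and the methylene link. S4 bears the methyl group, C3 and a double bond to O9, and O9 has no hydrogen. The class here is one where two molecules meet at the saddle point; the barriers stand above the separated molecules, and B3LYP-D3(BJ)/def2-SVP, gas phase, supplied energies, geometries and harmonic frequencies. The energy that vibrations keep at absolute zero, the zero-point energy, differs between starting point and saddle point: that difference is added to the electronic barrier. This step's barrier: 4.3 kcal/mol in electronic energy, 3.4 kcal/mol with zero-point energy; the correction is -0.9 kcal/mol. Over 338 counted steps of the class: a median correction of -1.3 kcal/mol, -1.6 kcal/mol to -0.7 kcal/mol for four in five; this step's correction lies inside that range. Once 1.3 kcal/mol was taken off, the electronic barrier came within the margin, 0.6 kcal/mol, of the barrier with zero-point energy in at least four of five counted steps; estimate a further step likewise. Checked on this step itself: 3.0 kcal/mol from the rule, 3.4 kcal/mol from the calculation, a distance of 0.4 kcal/mol, inside the margin.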